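How high is the barrier of this step, and which number counts as the barrier?

Start with what stands on the reacting atoms in the reaction as drawn: `O=c1o[cH:2][cH:6][cH:8][cH:3]1.CC(=O)N[CH:1]=[CH2:5]>>CC(=O)N[C@@H:1]1[C@@H:2]2OC(=O)[C@@H:3]([CH:8]=[CH:6]2)[CH2:5]1`. One partner is a six-membered ring holding one oxygen and a carbonyl group. C2 is bonded to the ring oxygen, and C3 is bonded to the carbonyl carbon. In the other partner, C1 carries the nitrogen of the acetamide group, and C5 is a bare methylene end. Two bonds form, C3-C5 and C2-C1. In the same step C5-C1 drops to a single bond and C8-C6 rises to a double bond. The ester link remains as a bridge between C2 and C3.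

As drawn, from left to right, this step is a Diels-Alder reaction of a 2-pyrone with an alkene.

From these structures one would expect the ring to pay for some lost stabilisation. The forecaster reasoned that the nitrogen on C1 would push electron density to C5. It expected the lactone carbonyl to drain density from C3, and so mistook C3 for the electrophilic end of the diene, which is in fact the far end, C2. That supposed polarity match, it reasoned, should lower the barrier relative to a simple alkene partner. The forecaster judged the nitrogen a moderate donor. For the reaction energy, two new sigma bonds in place of two pi bonds should release energy. The forecaster expected the lost ring stabilisation and the lactone bridge to cut that release back.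

One convention comes first: energies are given in electronic energy at ωB97M-V/def2-TZVP//B3LYP-D3(BJ)/def2-SVP in the gas phase and a barrier is counted from the complex of the two partners, unless something else is named. The calculation places the saddle point at a barrier of 30.5 kcal/mol above the complex of the two partners, in electronic energy at ωB97M-V/def2-TZVP//B3LYP-D3(BJ)/def2-SVP in the gas phase. The blind forecast of 21.0 kcal/mol for the barrier in electronic energy above the complex of the two partners at ωB97M-V/def2-TZVP//B3LYP-D3(BJ)/def2-SVP in the gas phase was 9.5 kcal/mol too low.

That figure is one kind of energy among several, all for the same saddle point. Include the zero point of the vibrations and you reach a barrier of 31.0 kcal/mol above the complex of the two partners, in electronic energy with zero-point energy at ωB97M-V/def2-TZVP//B3LYP-D3(BJ)/def2-SVP in the gas phase. Enthalpy gives a barrier of 29.8 kcal/mol above the complex of the two partners, in enthalpy at ωB97M-V/def2-TZVP//B3LYP-D3(BJ)/def2-SVP in the gas phase. The plain harmonic form of free energy brings a barrier of 33.3 kcal/mol above the complex of the two partners, in free energy (harmonic, 1 atm) at ωB97M-V/def2-TZVP//B3LYP-D3(BJ)/def2-SVP in the gas phase.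

The treatment of low modes after Grimme gives each vibration an entropy between that of a harmonic oscillator and that of a free rotor, the softer the vibration the closer to the rotor, while zero-point energy and enthalpy stay harmonic. With the soft modes handled this way, the calculation arrives at a barrier of 32.6 kcal/mol above the complex of the two partners, in free energy (low modes after Grimme, 1 atm) at ωB97M-V/def2-TZVP//B3LYP-D3(BJ)/def2-SVP in the gas phase. Change the standard state and the two free energies stand at a barrier of 33.3 kcal/mol above the complex of the two partners, in free energy (harmonic, 1 M) at ωB97M-V/def2-TZVP//B3LYP-D3(BJ)/def2-SVP in the gas phase and a barrier of 32.6 kcal/mol above the complex of the two partners, in free energy (low modes after Grimme, 1 M) at ωB97M-V/def2-TZVP//B3LYP-D3(BJ)/def2-SVP in the gas phase.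

Now hold the structures still and vary the method. With the saddle point and the minima on both sides kept as optimised at B3LYP-D3(BJ)/def2-SVP, the barrier in electronic energy above the complex of the two partners in the gas phase comes to 28.8 kcal/mol at B3LYP-D3(BJ)/def2-SVP, 28.6 kcal/mol at M06-2X/6-31G(d), 25.3 kcal/mol at PBE0-D3(BJ)/def2-TZVP, 32.1 kcal/mol at ωB97X-D/def2-TZVP and 30.5 kcal/mol at ωB97M-V/def2-TZVP. Set against the level of the geometries, from B3LYP-D3(BJ)/def2-SVP to M06-2X/6-31G(d)//B3LYP-D3(BJ)/def2-SVP the barrier, counted from the complex of the two partners, moves by 0.2 kcal/mol: the two values count as about the same; both barriers are in electronic energy in the gas phase. In the second comparison, from B3LYP-D3(BJ)/def2-SVP to PBE0-D3(BJ)/def2-TZVP//B3LYP-D3(BJ)/def2-SVP the barrier, counted from the complex of the two partners, falls by 3.5 kcal/mol; both barriers are in electronic energy in the gas phase. In the third, from B3LYP-D3(BJ)/def2-SVP to ωB97X-D/def2-TZVP//B3LYP-D3(BJ)/def2-SVP the barrier, counted from the complex of the two partners, rises by 3.3 kcal/mol; both barriers are in electronic energy in the gas phase.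

The medium comes last, tried in four forms. The barrier, counted from the complex of the two partners, falls by 1.3 kcal/mol on the way from the gas phase into a conductor-like polarizable continuum model of toluene, at B3LYP-D3(BJ)/def2-SVP, in electronic energy, and the barrier, counted from the complex of the two partners, falls by 1.5 kcal/mol on the way from the gas phase into the SMD (solvation model based on density) continuum model of toluene, at B3LYP-D3(BJ)/def2-SVP, in electronic energy. The barrier, counted from the complex of the two partners, falls by 2.5 kcal/mol on the way from the gas phase into a conductor-like polarizable continuum model of acetonitrile, at B3LYP-D3(BJ)/def2-SVP, in electronic energy, and the barrier, counted from the complex of the two partners, falls by 2.7 kcal/mol on the way from the gas phase into the SMD (solvation model based on density) continuum model of acetonitrile, at B3LYP-D3(BJ)/def2-SVP, in electronic energy.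

Then there is the place where the step leads. The calculation has a -10.7 kcal/mol reaction energy between the minima at the two ends of the path, in electronic energy at B3LYP-D3(BJ)/def2-SVP in the gas phase. The step also shows a -18.6 kcal/mol reaction energy between the minima at the two ends of the path, in electronic energy at ωB97M-V/def2-TZVP//B3LYP-D3(BJ)/def2-SVP in the gas phase. The blind forecast of -12.0 kcal/mol for the reaction energy in electronic energy between the minima at the two ends of the path at ωB97M-V/def2-TZVP//B3LYP-D3(BJ)/def2-SVP in the gas phase was 6.6 kcal/mol too high.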